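`O=C(C(F)(F)F)[C:6](=[CH2:5])[CH2:2][S:7][C:3]#[N:8]>>O=C(C(F)(F)F)[C:6]([CH2:5][N:8]=[C:3]=[S:7])=[CH2:2]`

`O=C[C:6](=[CH2:5])[CH2:2][S:7][C:3]#[N:8]>>O=C[C:6]([CH2:5][N:8]=[C:3]=[S:7])=[CH2:2]`

The pair shown is made of two reactions of a single class: from left to right as drawn, a [3,3]-sigmatropic rearrangement of an allylic cyanate or thiocyanate to an isocyanate or isothiocyanate each time.

One group separates the two substrates: the carbonyl carbon bound to C6 carries a trifluoromethyl group in the trifluoroacetyl member and a hydrogen in the formyl member. On the left of each reaction stands an allylic thiocyanate. C6 is double-bonded to the methylene carbon C5 and single-bonded to the methylene carbon C2; C2 carries S7, S7 carries C3, and C3 is triple-bonded to N8. On the right stands an allylic isothiocyanate: C5 carries N8, N8 is double-bonded to C3, and C3 is double-bonded to the terminal sulfur S7.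

The bond changes are the same in both members. The right-hand side has a new bond, N8-C5, and S7-C2 is gone. C2-C6 rises to a double bond, and C6-C5 drops to a single bond. C3-S7 rises to a double bond. N8-C3, triple on the left, is double on the right.

The changed group has one position on both sides: it sits on C6, the middle carbon of the allyl unit. C6 is an atom whose two carbon-carbon bonds change, and it stands next to C5 and C2, where the new bond forms and the old one breaks.

Which member has the lower, that is the more negative, reaction energy is said only for differences above 1.0 kcal/mol; at neither level is a structure relaxed again: reactants and products stand as optimised at B3LYP-D3(BJ)/def2-SVP; the reaction energies compared are electronic ones, for the gas phase; a reaction energy is, for both members, the difference between the reactant and the product, each at its lowest located minimum, left-hand side subtracted from right-hand side.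

The trifluoroacetyl member has a reaction energy of -5.7 kcal/mol at M06-2X/def2-TZVP, the formyl member one of -3.5 kcal/mol; the trifluoroacetyl member's reaction energy is the lower of the two, by 2.2 kcal/mol.

The trifluoroacetyl member's reaction energy at ωB97M-V/def2-TZVP amounts to -3.6 kcal/mol, the formyl member's to -1.9 kcal/mol: a difference of 1.7 kcal/mol, and the trifluoroacetyl member lies lower.

Run the formyl member's reaction forwards and the trifluoroacetyl member's backwards, on paper: the energy of that exchange is the formyl member's reaction energy less the trifluoroacetyl member's.

Putting ωB97M-V/def2-TZVP in place of M06-2X/def2-TZVP shifts the trifluoroacetyl member's reaction energy by +2.1 kcal/mol and the formyl member's by +1.6 kcal/mol; that takes the difference from +2.2 kcal/mol to +1.7 kcal/mol: a change of 0.5 kcal/mol.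

From 148 reactions of this class 206 pairs were formed and counted: by size, reaction energies shift by 1.7 kcal/mol in the median and differences change by 0.4 kcal/mol; eight in ten differences change by no more than 0.7 kcal/mol; 148 pairs can be ranked at M06-2X/def2-TZVP, and at ωB97M-V/def2-TZVP the ranking is unchanged in 142, reversed in none and lost, as too close, in 6; this pair is part of that count.

Looking ahead to the next pair of this class, no correction is applied: the difference at M06-2X/def2-TZVP is taken over at ωB97M-V/def2-TZVP, and eight times out of ten that misses by 0.7 kcal/mol or less; in 142 of the 148 ranked pairs the lower member stays the same; single reaction energies are shifted at least twice as much, 1.7 kcal/mol against 0.4 kcal/mol in the median; the counts compare one setting with the other and give no verdict on either level.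

For this pair the rule is off by 0.5 kcal/mol, a miss within the 0.7 kcal/mol that covers eight pairs in ten; the ranking is the same both times: the trifluoroacetyl member lies lower at M06-2X/def2-TZVP and at ωB97M-V/def2-TZVP.

How often such an estimate holds was counted on some computed cases of the class; for further cases it may hold less often.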